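`C[C:5]([O:7][C@@H:8](c1ccccc1)[CH:3]=[CH2:9])=[CH2:4]`

Notes to self on what "the barrier" of this rearrangement means. The ring of atoms in which the bonds change runs C4, C5, O7, C8, C3, C9 and back to C4: six atoms, and the optimised saddle point has them as a chair. The reactant is `C[C:5]([O:7][C@@H:8](c1ccccc1)[CH:3]=[CH2:9])=[CH2:4]`, the product `C[C:5](=[O:7])[CH2:4][CH2:9]/[CH:3]=[CH:8]/c1ccccc1`.

Reading the drawn structures. C8 carries the phenyl group, the oxygen O7 and the vinyl group whose carbons are C3 and C9. O7 is also bonded to C5, which bears a methyl group and the methylene end C4. One new bond, C4-C9, forms. One bond, O7-C8, breaks. C5-O7 rises to a double bond, which gives the ketone. C8-C3 rises to a double bond, now next to the phenyl group. C4-C5 drops to a single bond. C3-C9 drops to a single bond. There is one molecule on each side and one saddle point between them.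

Open questions for later. How high is the climb? From which minimum is it counted? What do other levels give on the same geometries? What do the solvent models do to it?

Convention for the energies: what follows is electronic energy at ωB97M-V/def2-TZVP on geometries from B3LYP-D3(BJ)/def2-SVP in the gas phase wherever nothing else is named, with each barrier counted from the reactant at its lowest located minimum.

With that convention, the saddle point stands at a barrier in electronic energy above the reactant at its lowest located minimum at ωB97M-V/def2-TZVP//B3LYP-D3(BJ)/def2-SVP in the gas phase that comes to 29.9 kcal/mol.

Starting point of the count. The path from the saddle point ends at a reactant minimum of its own, and counting from there the calculation finds a barrier in electronic energy above the minimum at the reactant end of the path at ωB97M-V/def2-TZVP//B3LYP-D3(BJ)/def2-SVP in the gas phase that comes to 26.1 kcal/mol. Both numbers belong to the same saddle point, so always write down which zero is meant.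

Level of theory next. Side by side, on the geometries optimised at B3LYP-D3(BJ)/def2-SVP, the saddle point's and those of the minima on both sides, the barrier in electronic energy above the reactant at its lowest located minimum in the gas phase comes to 24.0 kcal/mol at B3LYP-D3(BJ)/def2-SVP, 25.2 kcal/mol at PBE0-D3(BJ)/def2-TZVP, 29.2 kcal/mol at ωB97X-D/def2-TZVP and 29.9 kcal/mol at ωB97M-V/def2-TZVP. As shifts against the level of the geometry: set against B3LYP-D3(BJ)/def2-SVP, PBE0-D3(BJ)/def2-TZVP//B3LYP-D3(BJ)/def2-SVP raises the barrier, counted from the reactant at its lowest located minimum, by 1.2 kcal/mol, both in electronic energy in the gas phase. Likewise, set against B3LYP-D3(BJ)/def2-SVP, ωB97X-D/def2-TZVP//B3LYP-D3(BJ)/def2-SVP raises the barrier, counted from the reactant at its lowest located minimum, by 5.2 kcal/mol, both in electronic energy in the gas phase.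

The solvent models close these notes. Going from the gas phase to a conductor-like polarizable continuum model of toluene at B3LYP-D3(BJ)/def2-SVP, in electronic energy, lowers the barrier, counted from the reactant at its lowest located minimum, by 1.1 kcal/mol. Going from the gas phase to the SMD (solvation model based on density) continuum model of toluene at B3LYP-D3(BJ)/def2-SVP, in electronic energy, lowers the barrier, counted from the reactant at its lowest located minimum, by 1.3 kcal/mol. Going from the gas phase to a conductor-like polarizable continuum model of acetonitrile at B3LYP-D3(BJ)/def2-SVP, in electronic energy, lowers the barrier, counted from the reactant at its lowest located minimum, by 2.1 kcal/mol. Going from the gas phase to the SMD (solvation model based on density) continuum model of acetonitrile at B3LYP-D3(BJ)/def2-SVP, in electronic energy, lowers the barrier, counted from the reactant at its lowest located minimum, by 2.1 kcal/mol.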